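Student: Which bonds change in `C[O-:5].CC[N+:4](C)(C)[CH3:3]>>C[O:5][CH3:3].CC[N:4](C)C`?

Tutor: Two bonds change: O5-C3 forms and C3-N4 breaks. Let us read that off the drawing slowly, atom by atom. On the left, O5 carries the negative charge and has a single methyl group on it. N4 carries the positive charge and has four carbon groups on it: one ethyl group and three methyl groups, and C3 is the carbon of one of those methyl groups. On the right, both charges are gone. O5 now stands between two methyl carbons, and one of them is C3. N4 keeps its ethyl group and two methyl groups, and it is neutral. So C3 is the one atom that changes its partner. The methyl group on O5 takes no part in the change of bonds, and neither does the ethyl group on N4. The step drawn here, read from left to right, is a bimolecular nucleophilic substitution at an onium salt by an anion.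

The drawing gives you the atoms at each end of the step. The height and the place of the top have to come from the calculation, so let us agree how to read its numbers. Unless the sentence names something else, read every energy as electronic energy at B3LYP-D3(BJ)/ma-def2-SVP (with p functions on hydrogen) in a conductor-like polarizable continuum model of acetonitrile and every barrier as measured from the complex of the two partners; the geometries were optimised in that medium too. By bond order is meant the Wiberg bond order in the IAO basis. The path has a single stage. We will watch O5-C3 and C3-N4 along it, with the length and bond order of each at every stop, and two stops will do.

Start with the pair O5 and C3, and with the pair C3 and N4, on the computed path. 3% into the stretch of the path in which the bonds change, the electronic energy at B3LYP-D3(BJ)/ma-def2-SVP (with p functions on hydrogen) in a conductor-like polarizable continuum model of acetonitrile stands at 9.2 kcal/mol above the complex of the two partners; O5-C3 is 2.39 Å long (bond order 0.06), C3-N4 is 1.55 Å long (0.87).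

Now turn to the top of the path. Where does the transition state lie? 42% of the stretch of the path in which the bonds change lies before the transition state. At the transition state the two forming and breaking bonds stand, on average, at 42% of their change in bond order; under 40% counts as early and over 60% as late, so it is central; the per cent of the stretch measures something else, the place on the way.

How high does it stand? The calculation finds a 20.1 kcal/mol barrier above the complex of the two partners, in electronic energy at B3LYP-D3(BJ)/ma-def2-SVP (with p functions on hydrogen) in a conductor-like polarizable continuum model of acetonitrile. Beside that barrier comes a 22.5 kcal/mol barrier above the complex of the two partners, in electronic energy at ωB97M-V/def2-TZVP//B3LYP-D3(BJ)/ma-def2-SVP (with p functions on hydrogen) in a conductor-like polarizable continuum model of acetonitrile.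

Now go on along the path and look again at the same two bonds, O5-C3 and C3-N4. 51% into the stretch of the path in which the bonds change, the electronic energy at B3LYP-D3(BJ)/ma-def2-SVP (with p functions on hydrogen) in a conductor-like polarizable continuum model of acetonitrile stands at 19.1 kcal/mol above the complex of the two partners; O5-C3 is 1.92 Å long (bond order 0.49), C3-N4 is 1.99 Å long (0.40). The point at 51% of that stretch is not the path's end: its energy stands 35.3 kcal/mol above the minimum at the product end of the path. The step has a reaction energy that comes to -16.2 kcal/mol between the minima at the two ends of the path, in electronic energy at B3LYP-D3(BJ)/ma-def2-SVP (with p functions on hydrogen) in a conductor-like polarizable continuum model of acetonitrile.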